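The question is how high the barrier of this step is, and which numbers can be quoted for its one saddle point.

In the reactant `C[C@:1]([C:4](=[O:8])[O-:7])(c1cccnc1)[N+:6](=O)[O-]`, C1 has four neighbours: a methyl group, a pyridine ring, the carboxylate carbon C4 and the nitro nitrogen N6. C4 carries O7 and O8, and the carboxylate group holds the one net negative charge drawn on this anion. N6 bears a positive formal charge and two oxygens, one of them drawn with a negative charge.

The step as drawn, with labels on the reacting atoms, is `C[C@@:1](c1cccnc1)([C:4](=[O:8])[O-:7])[N+:6](=O)[O-]>>C[C:1](c1cccnc1)=[N+:6]([O-])[O-].[C:4](=[O:8])=[O:7]`.

The step drawn here, read from left to right, is a loss of carbon dioxide from a nitroacetate anion.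

One bond breaks, C4-C1. C4 leaves with both its oxygens as `[O:8]=[C:4]=[O:7]`, where O7-C4 rises to a double bond. The other product, `C[C:1](c1cccnc1)=[N+:6]([O-])[O-]`, keeps the methyl group and the pyridine ring on C1, and C1-N6 rises to a double bond while the double bond from N6 to oxygen drops to a single bond. Each side of the arrow carries one negative charge overall.

Four things are open. How high is the saddle point? From which point is it counted? What do other levels give on the same geometries? What does the surrounding medium do to the barrier?

The setting, unless another is named: electronic energy, ωB97M-V/def2-TZVP//B3LYP-D3(BJ)/ma-def2-SVP (with p functions on hydrogen), a conductor-like polarizable continuum model of water, with a barrier measured from the reactant at its lowest located minimum; the geometries were optimised in that medium too.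

The calculation gives a 16.3 kcal/mol barrier in electronic energy above the reactant at its lowest located minimum at ωB97M-V/def2-TZVP//B3LYP-D3(BJ)/ma-def2-SVP (with p functions on hydrogen) in a conductor-like polarizable continuum model of water.

The path also has a minimum of its own at the reactant end, which offers a second start for the count. That count comes to a 16.3 kcal/mol barrier in electronic energy above the minimum at the reactant end of the path at ωB97M-V/def2-TZVP//B3LYP-D3(BJ)/ma-def2-SVP (with p functions on hydrogen) in a conductor-like polarizable continuum model of water.

Now the levels, all on one set of structures. The barrier in electronic energy above the reactant at its lowest located minimum in a conductor-like polarizable continuum model of water, always with the saddle point and the minima on both sides as optimised at B3LYP-D3(BJ)/ma-def2-SVP (with p functions on hydrogen), comes to 11.2 kcal/mol at B3LYP-D3(BJ)/ma-def2-SVP (with p functions on hydrogen), 14.0 kcal/mol at M06-2X/def2-TZVP, 14.8 kcal/mol at ωB97X-D/def2-TZVP and 16.3 kcal/mol at ωB97M-V/def2-TZVP.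

The medium comes last, and three of them can be set side by side. The first case is this: the barrier, counted from the reactant at its lowest located minimum, rises by 9.0 kcal/mol on the way from the gas phase into a conductor-like polarizable continuum model of dichloromethane, at B3LYP-D3(BJ)/ma-def2-SVP (with p functions on hydrogen), both on the geometries optimised in a conductor-like polarizable continuum model of water, in electronic energy. Next, the barrier, counted from the reactant at its lowest located minimum, rises by 10.1 kcal/mol on the way from the gas phase into a conductor-like polarizable continuum model of acetonitrile, at B3LYP-D3(BJ)/ma-def2-SVP (with p functions on hydrogen), both on the geometries optimised in a conductor-like polarizable continuum model of water, in electronic energy. Finally, the barrier, counted from the reactant at its lowest located minimum, rises by 10.3 kcal/mol on the way from the gas phase into a conductor-like polarizable continuum model of water, at B3LYP-D3(BJ)/ma-def2-SVP (with p functions on hydrogen), both on the geometries optimised in a conductor-like polarizable continuum model of water, in electronic energy.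

Where does the step lead?

The step has a 6.8 kcal/mol reaction energy in electronic energy between the minima at the two ends of the path at ωB97M-V/def2-TZVP//B3LYP-D3(BJ)/ma-def2-SVP (with p functions on hydrogen) in a conductor-like polarizable continuum model of water.

It shows a 2.8 kcal/mol reaction energy in electronic energy between the minima at the two ends of the path at B3LYP-D3(BJ)/ma-def2-SVP (with p functions on hydrogen) in a conductor-like polarizable continuum model of water.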